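A: The forecaster saw the structures, the bonds that change, the level and the medium. It saw no number from the calculation.

B: Which structures?

A: This step: `CS[C:1](=[S:7])[O:9][CH2:5][CH2:3]c1ccc(C#N)cc1>>CS[C:1]([SH:7])=[O:9].N#Cc1ccc([CH:3]=[CH2:5])cc1`. The step drawn here, read from left to right, is a Chugaev elimination.

B: What can anyone read off that drawing?

A: S7 is the thiocarbonyl sulfur on C1, O9 links C1 to C5, and the cyanophenyl group is bonded to C3. H3-S7 forms, and H3-C3 and C5-O9 break. C3-C5 rises to a double bond, O9-C1 rises to a double bond, and C1-S7 drops to a single bond.

B: How did the forecaster get from there to a barrier?

A: It pictured a six-membered cyclic transfer in one concerted move. It reasoned that the soft thiocarbonyl sulfur would be a good acceptor for H3. The forecaster argued that the heteroatoms at C1 would already weaken the carbon-oxygen single bond.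

B: And the aryl group?

A: The forecaster reasoned that the cyanophenyl group should stabilise negative charge developing at C3. It expected the same group to stabilise the emerging conjugation with the new double bond, and it thought that both effects would lower the barrier.

B: Where did that leave the transition state?

A: The forecaster pictured a fairly synchronous six-centre structure. It expected H3 roughly midway between C3 and S7 and a saddle point close to central. It guessed one figure for the barrier and one each for H3-C3 and H3-S7.

B: Now the calculation. What does the path look like?

A: The path has a single stage.

B: And H3-C3?

A: Computed values are H3-C3 measuring 1.10 Å at the reactant end of the path and H3-C3 measuring 1.28 Å at the transition state. The forecast of 1.40 Å for H3-C3 turned out 0.12 Å too long.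

B: The sulfur side?

A: The optimised geometries have H3-S7 measuring 1.35 Å at the product end of the path and H3-S7 measuring 1.75 Å at the transition state. The forecast of 1.62 Å for H3-S7 turned out 0.13 Å too short.

B: And C5-O9?

A: The calculation places C5-O9 measuring 1.44 Å at the reactant end of the path beside C5-O9 measuring 1.98 Å at the transition state.

B: How high is the climb?

A: The setting, unless another is named: electronic energy, ωB97M-V/def2-TZVP//B3LYP-D3(BJ)/def2-SVP, the gas phase, with a barrier measured from the minimum at the reactant end of the path. The step as a whole comes with a 4.8 kcal/mol reaction energy in electronic energy between the minima at the two ends of the path at ωB97M-V/def2-TZVP//B3LYP-D3(BJ)/def2-SVP in the gas phase. The climb itself is a 43.3 kcal/mol barrier in electronic energy above the minimum at the reactant end of the path at ωB97M-V/def2-TZVP//B3LYP-D3(BJ)/def2-SVP in the gas phase. The blind forecast of 36.0 kcal/mol for the barrier in electronic energy above the minimum at the reactant end of the path at ωB97M-V/def2-TZVP//B3LYP-D3(BJ)/def2-SVP in the gas phase turned out 7.3 kcal/mol too low.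

B: And the look of the transition state?

A: Bond orders are Wiberg bond orders in the IAO basis and charges are IAO charges, at B3LYP-D3(BJ)/def2-SVP. The reacting atoms form a ring of six atoms, with an angle H3-C3-C5-O9 of 8° at the transition state. For the bonds that form or break, the structure carries an H3-S7 bond order of 0.38 at the transition state, an H3-C3 bond order of 0.52 and a C5-O9 bond order of 0.38. The bond order of C5-O9 at the transition state, 0.38, is smaller than that of H3-C3, 0.52. The heavy-atom framework carries a C3-C5 bond order of 1.31 at the transition state, an O9-C1 bond order of 1.48 and a C1-S7 bond order of 1.30.

B: Which charges belong side by side?

A: Computed charges include a charge of -0.30 e on O9 at the reactant end of the path beside a charge of -0.41 e on O9 at the transition state. The thiocarbonyl end has a charge of -0.20 e on S7 at the reactant end of the path beside a charge of -0.15 e on S7 at the transition state.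

B: How far along is each changing bond?

A: H3-S7 has covered 38% of the way to its product bond order, and H3-C3 has covered 44% of the way to its product bond order. C5-O9 has covered 58% of the way to its product bond order. On average the three forming and breaking bonds stand at 47% of their change in bond order. The blind forecast that the transition state would be central holds: the transition state is central.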